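`CC[CH:9]=[O+:8][BH-:6](C)C`

Two methyl groups and the hydrogen H6 sit on the boron B6 in the reaction `CC[CH:9]=[O+:8][BH-:6](C)C>>CC[CH2:9][O:8][B:6](C)C`, and an ethyl group and one hydrogen sit on the carbon C9. The reactant is propanal bound through its oxygen O8 to the boron of dimethylborane. B6 carries a formal negative charge, and O8 carries a formal positive charge and stands in a double bond to C9. B6 and C9 are the two neighbours of O8, and they share no bond with each other. H6 shifts between these two neighbours: B6-H6 breaks and the new bond H6-C9 forms. In the same step, C9-O8 drops to a single bond. The product, propoxydimethylborane, is neutral at both O8 and B6; C9 now bears the former H6 as its second hydrogen, and B6 is left with three bonds. The numbers of 33 reactions of our own computing, each, as drawn, a hydride shift from boron to carbon in the Lewis adduct of a borane and a carbonyl compound, stand together on a card (a summary in numbers, counted over reactions of one class) of this reaction's class; they all start from the adduct of an aldehyde whose formyl group stands on a saturated carbon or an aromatic ring, or a ketone, and borane or dimethylborane, and have their barrier counted from that adduct, not from the free reactants. Energies are electronic energies at ωB97M-V/def2-TZVP//B3LYP-D3(BJ)/def2-SVP in the gas phase; a barrier counts from the minimum at the reactant end of the path. The card's barriers: median 13.2 kcal/mol; eight in ten from 10.3 kcal/mol to 14.2 kcal/mol. With each member left out in turn, the median of the others misses its barrier by 1.3 kcal/mol on the mean and comes within two kcal/mol for 82% of them. For this reaction the estimate, the median of the other members, is 13.3 kcal/mol. The barrier that the calculation finds for this reaction is 11.4 kcal/mol. This reaction's barrier falls inside the span of eight of ten of the card's barriers. The estimate missed by 1.9 kcal/mol, too high; that is larger than the card's mean error of 1.3 kcal/mol. At the saddle point, for H6-C9 eight of ten of the card's reactions have 1.92 Å to 2.11 Å, the card estimates 1.99 Å, and the calculation gives 1.94 Å; for B6-H6 eight of ten of the card's reactions have 1.24 Å to 1.26 Å, the card estimates 1.25 Å, and the calculation gives 1.26 Å.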